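Study notes on one step: `CC[C:8]#[N+:6][CH2-:3].FC(F)(F)C(F)(F)[CH:4]=[CH2:9]>>CC[C:8]1=[N:6][CH2:3][C@H:4](C(F)(F)C(F)(F)F)[CH2:9]1`.

The forecaster's first thought was that the dipole on the left should have a high-lying filled orbital, and that this orbital should feed the empty orbital of the alkene. As drawn, from left to right, this step is a 1,3-dipolar cycloaddition of a nitrile ylide to an alkene. Partner A is `[CH2-:3][N+:6]#[C:8]CC`, which bears C3, N6 and C8, and partner B is `[CH2:9]=[CH:4]C(F)(F)C(F)(F)F`, which bears C4 and C9.

Reading the drawing: C3 is the methylene end of partner A, N6 sits in the middle and C8 carries the ethyl group. In partner B, C9 is the terminal carbon and C4 the internal one, which carries the pentafluoroethyl group. C8-C9 and C3-C4 are the two bonds that form, C9-C4 drops to a single bond, and N6-C8 drops from a triple to a double bond. The product is a five-membered ring that holds one nitrogen.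

The forecaster reasoned that the pentafluoroethyl group would pull down the empty orbital of partner B and narrow the gap to the filled orbital of partner A. The forecaster judged that this narrow gap would make for a low barrier. The two new bonds were expected to differ clearly in length. Nucleophilic attack on such an alkene should go to the unsubstituted terminal carbon C9. The forecaster reasoned that negative character would then sit on C4 next to the fluorinated group, which should stabilise it inductively. C9 should also be the easier carbon to reach. C8 was thought to carry the larger orbital coefficient of the dipole and to have more carbene-like character. So C8-C9 should be the shorter distance at the transition state, with C3-C4 the longer one. The forecaster concluded that a low barrier and a strongly exothermic ring closure would make the transition state early. It expected a structure nearer the separated molecules than the product.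

Now the calculation. The optimised saddle point has a single imaginary frequency of 190i cm-1. Its geometry holds a C8-C9 distance of 2.40 Å at the transition state. The forecast of 2.15 Å for C8-C9 came out 0.25 Å too short. The other new bond comes out with a C3-C4 distance of 2.66 Å. The forecast of 2.55 Å for C3-C4 came out 0.11 Å too short, which counts as a hit. For scale, the closed ring has a C8-C9 distance of 1.52 Å at the product end of the path and a C3-C4 distance of 1.56 Å.

On to the energetics. For energies: unless something else is named, an energy here is an electronic energy at ωB97M-V/def2-TZVP on geometries from B3LYP-D3(BJ)/def2-SVP in the gas phase and a barrier is counted from the separated molecules. The frontier orbitals come up next. Partner A has the HOMO of partner A at -5.3 eV at B3LYP-D3(BJ)/def2-SVP and the LUMO of partner A at -0.1 eV at B3LYP-D3(BJ)/def2-SVP. Partner B has the HOMO of partner B at -8.4 eV at B3LYP-D3(BJ)/def2-SVP and the LUMO of partner B at -1.0 eV at B3LYP-D3(BJ)/def2-SVP. The gap from the HOMO of partner B to the LUMO of partner A at B3LYP-D3(BJ)/def2-SVP, 8.4 eV, is larger than the gap from the HOMO of partner A to the LUMO of partner B at B3LYP-D3(BJ)/def2-SVP, 4.3 eV.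

Then the barrier itself. The calculation gives a barrier of 3.4 kcal/mol above the complex of the two partners, in electronic energy at ωB97M-V/def2-TZVP//B3LYP-D3(BJ)/def2-SVP in the gas phase. The same saddle point also carries a barrier of -0.7 kcal/mol above the separated molecules, in electronic energy at ωB97M-V/def2-TZVP//B3LYP-D3(BJ)/def2-SVP in the gas phase. The blind forecast of 6.0 kcal/mol for the barrier in electronic energy above the separated molecules at ωB97M-V/def2-TZVP//B3LYP-D3(BJ)/def2-SVP in the gas phase came out 6.7 kcal/mol too high. The separated molecules first bind to a complex that lies 4.1 kcal/mol below them; the saddle point lies above that complex and below the separated molecules: hence the minus sign.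

Splitting the saddle point into its two pieces of geometry is the next thing to write down. The electronic distortion energy of partner B at B3LYP-D3(BJ)/def2-SVP in the gas phase, 3.2 kcal/mol, is smaller than that of partner A, 6.6 kcal/mol. Against that stands an electronic interaction energy of -14.1 kcal/mol between the two distorted partners at the transition state at B3LYP-D3(BJ)/def2-SVP in the gas phase. Closing the ring comes with a -81.8 kcal/mol reaction energy between the separate, relaxed molecules of the two sides, in electronic energy at ωB97M-V/def2-TZVP//B3LYP-D3(BJ)/def2-SVP in the gas phase.

Last question: where on the path does the saddle point sit? One convention for what comes now: by bond order is meant the Wiberg bond order in the IAO basis, by charge the IAO charge, at B3LYP-D3(BJ)/def2-SVP. The two new bonds stand at C8-C9 with a bond order of 0.24 at the transition state and C3-C4 with a bond order of 0.17. Inside the two partners sit C9-C4 with a bond order of 1.70 and C3-N6 with a bond order of 1.50. Across the pair, partner A has given up 0.17 e of charge at the transition state, and partner B has taken up 0.17 e of charge at the transition state. C8-C9 has made 20% of its change in bond order at the transition state, and C3-C4 has made 15% of its change in bond order. On average the two forming bonds stand at 18% of their change in bond order, with a synchronicity of 0.86 at the transition state. On the position along the path: the blind forecast that the transition state would be early holds: the saddle point is early.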